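On seeing the structures, the forecaster thought of a cycloaddition with a carbonyl group as the two-atom component. What can be read off the drawing before any reasoning starts? The two molecules are `N#C[C:5]1=[CH:8]CC[CH:7]=[CH:9]1` and `C=C[CH:3]=[O:6]`, and the product is `C=C[C@@H:3]1[O:6][C@H:8]2CC[C@@H:7]1[CH:9]=[C:5]2C#N`. Two bonds form: C7-C3 forms and C8-O6 forms. C5 bears the cyano group, C8 is its neighbour in the ring, and C7 stands at the other end of the four-carbon chain. C3 bears the vinyl group.

The forecaster reasoned that a carbonyl group should be a reluctant component in a ring closure of this kind. It thought that the cyano group would take density out of the four-carbon unit, so that neither way of pairing the orbitals would be strongly helpful. From this the forecaster expected a barrier above that of an all-carbon case. The forecaster pictured C3 as the electrophilic end, and it reasoned that the vinyl group could spread developing charge there. The carbon-carbon contact was therefore expected to be the shorter of the two at the saddle point. The forecaster argued that oxygen would be slow to engage, and that the cyano group would pull density away from C8. The carbon-oxygen contact should then stay long. On the position along the path, the forecaster expected a transition state about midway.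

What has to be known before any of this can be tested? Names for the two molecules come before everything else: partner A is `N#C[C:5]1=[CH:8]CC[CH:7]=[CH:9]1`, which bears C5, C7, C8 and C9, and partner B is `C=C[CH:3]=[O:6]`, which bears C3 and O6. The reacting atoms form a ring of six atoms at the saddle point, in the endo arrangement.

How close are the two carbon atoms of the new contact? The optimised saddle point has C7-C3 at 2.19 Å at the transition state. The forecast of 2.05 Å for C7-C3 is 0.14 Å shorter than the calculated value and counts as a hit. For scale, the same pair ends as C7-C3 at 1.56 Å at the product end of the path.

And the oxygen end? The same structure shows C8-O6 at 1.89 Å at the transition state. On this distance, the forecast of 2.40 Å for C8-O6 is 0.51 Å longer than the calculated value. The guess that the carbon-carbon contact would be the shorter of the two at the saddle point does not hold. The finished bond is C8-O6 at 1.43 Å at the product end of the path.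

A length alone does not tell how much bonding there is, and a definition is needed for that: charges are IAO charges and bond orders are Wiberg bond orders in the IAO basis, at B3LYP-D3(BJ)/def2-SVP. By that count, C7-C3 has made 39% of its change in bond order at the transition state, and C8-O6 has made 47% of its change in bond order. Over both, on average the two forming bonds stand at 43% of their change in bond order. As to the place on the path, the blind forecast that the transition state would be central holds: the transition state is central.

Does charge pass between the molecules on the way up? In the calculation, partner A has given up 0.16 e of charge at the transition state. Which orbital pairing lies closer? Here the gap from the HOMO of partner A to the LUMO of partner B at B3LYP-D3(BJ)/def2-SVP, 4.6 eV, is smaller than the gap from the HOMO of partner B to the LUMO of partner A at B3LYP-D3(BJ)/def2-SVP, 5.3 eV.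

How high is the climb, and by what yardstick? The convention comes before the number: unless something else is named, an energy here is an electronic energy at ωB97M-V/def2-TZVP on geometries from B3LYP-D3(BJ)/def2-SVP in the gas phase, and a barrier is counted from the separated molecules. What does bending each molecule into its saddle-point shape cost? At the level of the geometries, the 26.9 kcal/mol of electronic energy to distort partner A, the 10.7 kcal/mol of electronic energy to distort partner B and the electronic interaction energy of -19.1 kcal/mol between them add up to the barrier of 18.5 kcal/mol in electronic energy above the separated molecules at B3LYP-D3(BJ)/def2-SVP in the gas phase. How much does the answer depend on the method? A second functional yields a barrier of 25.5 kcal/mol in electronic energy above the separated molecules at ωB97X-D/6-311+G(d,p)//B3LYP-D3(BJ)/def2-SVP in the gas phase. The reference method returns a barrier of 24.3 kcal/mol in electronic energy above the separated molecules at ωB97M-V/def2-TZVP//B3LYP-D3(BJ)/def2-SVP in the gas phase. The blind forecast of 27.0 kcal/mol for the barrier in electronic energy above the separated molecules at ωB97M-V/def2-TZVP//B3LYP-D3(BJ)/def2-SVP in the gas phase lies 2.7 kcal/mol over the calculated value.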